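Start with what is drawn. The ring partner is `O=c1o[cH:7][cH:3][cH:5][c:2]1F`, a six-membered ring that holds one ring oxygen and a carbonyl carbon beside it. C2 carries the fluorine and is joined to that carbonyl carbon. C7 carries a hydrogen and is joined to the ring oxygen. Between them run C5 and C3, each with a hydrogen. The other partner is `C[Si](C)(C)[C:4]#[CH:9]`: C4 bears the trimethylsilyl group, and C9 is the open end with a hydrogen. The product is `C[Si](C)(C)[C:4]1=[CH:9][C@H:7]2OC(=O)[C@:2]1(F)[CH:5]=[CH:3]2`. In it C2-C4 is a new bond and C7-C9 is a new bond. C5-C3 rises to a double bond, and C4-C9 is drawn as a double bond in the new ring. The lactone bridge stays in place across the new ring.

What would one make of this from the structures alone? The forecaster reasoned that the alkyne has no strongly activating group. It reasoned that the fluorine on C2 should add resistance at one of the new bonds, so the barrier was expected to be on the high side for a cycloaddition. The forecaster judged C7 to be the most electrophilic site of the four-carbon chain. The forecaster thought that the silyl group should put the nucleophilic character on C9, which is probably mistaken, as a silyl group usually puts it on its own carbon, here C4. On the forecaster's premise, the contact of C7 with C9 was expected to come before that of C2 with C4. The forecaster pictured a single event without an intermediate, because it thought that neither partner could carry separated charges well. The transition state was expected to sit midway between the complex and the adduct.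

Now the path itself, and two conventions to begin with. For the energies, unless something else is named, an energy here is an electronic energy at B3LYP-D3(BJ)/def2-SVP in the gas phase, and a barrier is counted from the complex of the two partners. For the bonds, the bond orders are of Wiberg's kind, in the IAO basis and the charges are IAO charges.

The place to look at is the top of the climb, and there the two gaps between the partners. In the calculation, 37% into the stretch of the path in which the bonds change, the electronic energy at B3LYP-D3(BJ)/def2-SVP in the gas phase stands at 21.4 kcal/mol above the complex of the two partners; C2-C4 is 2.43 Å long (bond order 0.25), C7-C9 is 2.06 Å long (0.42). That height is the path's own barrier: the computed profile has a barrier of 21.4 kcal/mol in electronic energy above the complex of the two partners at B3LYP-D3(BJ)/def2-SVP in the gas phase. On the same geometries, the second method returns a barrier of 24.6 kcal/mol in electronic energy above the complex of the two partners at ωB97M-V/def2-TZVP//B3LYP-D3(BJ)/def2-SVP in the gas phase. As for the height, the blind forecast of 27.0 kcal/mol for the barrier in electronic energy above the complex of the two partners at B3LYP-D3(BJ)/def2-SVP in the gas phase lies 5.6 kcal/mol over the calculated value.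

Where on the way does this top lie? The blind forecast that the transition state would be central does not hold: judged by how far the bond changes have come, the transition state is early.

Do the two new bonds go one by one? Each has its own mark on the path: C7-C9 is half changed at 41% of the stretch of the path in which the bonds change, and C2-C4 is half changed at 56% of that stretch. Turning to the sequence: the blind forecast that C7-C9 would change before C2-C4 along the path has the numbers leaning in its favour: they put C7-C9 ahead, though not by enough on every measure for a firm call.

Is there any stop on the way across? The forecast that the path would run in one stage holds: the path runs in one stage.

What remains is the product end, where the question is how the bond at the fluorine-bearing carbon and the bond at C7 stand once the ring has closed. Close to the end of the path, 97% into the stretch of the path in which the bonds change, the electronic energy at B3LYP-D3(BJ)/def2-SVP in the gas phase stands at 15.8 kcal/mol below the complex of the two partners; C2-C4 is 1.71 Å long (bond order 0.86), C7-C9 is 1.54 Å long (0.97).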